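`Fc1cccc([C:5]#[N+:1][O-:6])c1.COC[C:4]#[CH:9]>>COC[c:4]1[c:5](-c2cccc(F)c2)[n:1][o:6][cH:9]1`

`C[C:5]#[N+:1][O-:6].COC[C:4]#[CH:9]>>COC[c:4]1[c:5](C)[n:1][o:6][cH:9]1`

Read from left to right, both reactions drawn here are of one class: each is a 1,3-dipolar cycloaddition of a nitrile oxide to an alkyne.

Same in both: the alkyne partner, methyl propargyl ether, and the nitrile oxide unit it meets. The alkyne is terminal: C9 carries its hydrogen and C4 carries a methoxymethyl group. The nitrile oxide unit is the chain C5, N1, O6, with a formal plus charge on N1 and a formal minus charge on O6.

Two bonds form in each reaction: C5-C4 and O6-C9. Nothing breaks as drawn: every pair of atoms bonded at the start stays bonded in the product. C5-N1 is drawn triple in the nitrile oxide and drops to a double bond. C4-C9 is drawn triple in the alkyne and drops to a double bond as well. The new bonds close O6, N1, C5, C4 and C9 into a five-membered ring, and the drawn product carries no formal charges.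

The one change is the group on C5. In the 3-fluorophenyl member, C5 carries a benzene ring with fluorine meta to the ring carbon bonded to C5. In the methyl member, C5 carries a methyl group. Either way the group sits directly on an atom that gains a new bond.

Both products are isoxazoles with methoxymethyl on C4 and hydrogen on C9. The 3-fluorophenyl member's product has 3-fluorophenyl on C5, and the methyl member's has methyl there, on the ring carbon next to C4.

The barriers are given at B3LYP-D3(BJ)/def2-SVP, in the gas phase, all of them; both kinds of energy are computed on one set of geometries, optimised at B3LYP-D3(BJ)/def2-SVP, with the harmonic frequencies from there; gaps of 1.0 kcal/mol or less are left uncalled; for either member a barrier is the height above the separated molecules; for the free energies every molecule counts as an ideal gas at 1 atm and 298.15 K; two freely moving molecules have become one body at the saddle point, which trades translation and rotation for vibration, and the free energy counts this trade where the electronic energy does not.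

In electronic energy, the 3-fluorophenyl member has a barrier of 9.8 kcal/mol and the methyl member one of 9.0 kcal/mol: 0.8 kcal/mol apart, and so too close to call.

The barriers in free energy are 22.8 kcal/mol for the 3-fluorophenyl member and 21.4 kcal/mol for the methyl member; the gap is 1.4 kcal/mol, and the lower barrier is the methyl member's.

The change from electronic energy to free energy moves the 3-fluorophenyl member's barrier by +13.0 kcal/mol and the methyl member's by +12.4 kcal/mol; the gap between the two, counted as the methyl member's barrier less the 3-fluorophenyl member's, changes from -0.8 kcal/mol to -1.4 kcal/mol, by 0.6 kcal/mol.

Taking the counted pairs of the class together, 182 pairs of 139 reactions, the same change of the kind of energy moves a barrier by 12.2 kcal/mol in the median and a pair's gap by 0.6 kcal/mol, sizes without sign; eight of ten gaps move by 1.2 kcal/mol or less; of the 99 pairs whose gap is called in electronic energy, the order in free energy is the same in 81, the reverse in 1 and too close to call in 17; this pair is among those counted.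

When a further pair of the class is taken up, carry the gap over from electronic energy to free energy unchanged and allow 1.2 kcal/mol, which covers eight cases of ten; a barrier by itself moves by 12.2 kcal/mol in the median, at least twice as far as a gap (0.6 kcal/mol); what is counted is what the change of the kind of energy does to a pair's gap, not the error of the harmonic treatment.

This pair's gap moves by 0.6 kcal/mol, within the allowance of 1.2 kcal/mol; and an order that cannot be called in electronic energy is called in free energy: the lower barrier is the methyl member's.

How often such an estimate holds was counted on some computed cases of the class; for further cases it may hold less often.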